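What barrier does the step `Cl[B-:3](Cl)([CH2:8][CH:5]=[CH2:6])[N+:4](C1OCCO1)=[CH2:7]>>Cl[B:3](Cl)[N:4](C1OCCO1)[CH2:7][CH2:6][CH:5]=[CH2:8]` have at each level of theory named below, and how far does each value lie from the value at the level of the geometry?

On the left, B3 carries two chlorine atoms, the allyl group and N4, with a formal minus charge on B3 and a formal plus charge on N4. The allyl group is attached through C8, and its chain runs from C8 through C5 to C6, with the double bond drawn at C6-C5. N4 carries a five-membered ring of three carbons and two oxygens, attached through the carbon between the two oxygens, and N4-C7 is drawn as a double bond to a methylene end. As drawn, C6-C7 forms and C8-B3 breaks. C5-C8 rises to a double bond, while C6-C5 and N4-C7 each drop to a single bond. As drawn, from left to right, this step is a transfer of the allyl group from boron to the imine carbon within the adduct of an allylborane with an imine, over a ring of six, giving an aminoborane.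

At the saddle point the reacting atoms form a ring of six, in a boat shape. The saddle point and the minima on both sides were optimised at B3LYP-D3(BJ)/def2-SVP, and every other level here is a single point on those structures. Energies are given in electronic energy at B3LYP-D3(BJ)/def2-SVP in the gas phase and a barrier is counted from the reactant at its lowest located minimum, unless something else is named.

How high is the barrier on these structures, and what does each single point give? The step has a barrier of 10.7 kcal/mol in electronic energy above the reactant at its lowest located minimum at B3LYP-D3(BJ)/def2-SVP in the gas phase. Two other basis sets come next, and the first of them yields a barrier of 10.4 kcal/mol in electronic energy above the reactant at its lowest located minimum at B3LYP-D3(BJ)/6-31G(d)//B3LYP-D3(BJ)/def2-SVP in the gas phase. The second one yields a barrier of 12.3 kcal/mol in electronic energy above the reactant at its lowest located minimum at B3LYP-D3(BJ)/def2-TZVP//B3LYP-D3(BJ)/def2-SVP in the gas phase. A change of method brings a barrier of 9.5 kcal/mol in electronic energy above the reactant at its lowest located minimum at PBE0-D3(BJ)/def2-TZVP//B3LYP-D3(BJ)/def2-SVP in the gas phase. The calculation then gives a barrier of 14.2 kcal/mol in electronic energy above the reactant at its lowest located minimum at ωB97M-V/def2-TZVP//B3LYP-D3(BJ)/def2-SVP in the gas phase. The series closes with a barrier of 13.8 kcal/mol in electronic energy above the reactant at its lowest located minimum at ωB97X-D/6-311+G(d,p)//B3LYP-D3(BJ)/def2-SVP in the gas phase.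

What separates product and reactant in energy? The step has a -24.8 kcal/mol reaction energy in electronic energy between the reactant and the product, each at its lowest located minimum at B3LYP-D3(BJ)/def2-SVP in the gas phase. The single points in the same sequence begin with a -23.7 kcal/mol reaction energy in electronic energy between the reactant and the product, each at its lowest located minimum at B3LYP-D3(BJ)/6-31G(d)//B3LYP-D3(BJ)/def2-SVP in the gas phase. Next comes a -23.8 kcal/mol reaction energy in electronic energy between the reactant and the product, each at its lowest located minimum at B3LYP-D3(BJ)/def2-TZVP//B3LYP-D3(BJ)/def2-SVP in the gas phase. The third single point yields a -25.5 kcal/mol reaction energy in electronic energy between the reactant and the product, each at its lowest located minimum at PBE0-D3(BJ)/def2-TZVP//B3LYP-D3(BJ)/def2-SVP in the gas phase. The fourth brings a -24.7 kcal/mol reaction energy in electronic energy between the reactant and the product, each at its lowest located minimum at ωB97M-V/def2-TZVP//B3LYP-D3(BJ)/def2-SVP in the gas phase. The fifth yields a -25.0 kcal/mol reaction energy in electronic energy between the reactant and the product, each at its lowest located minimum at ωB97X-D/6-311+G(d,p)//B3LYP-D3(BJ)/def2-SVP in the gas phase.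

What shift in the barrier does each single point bring, measured against the level of the geometry? For the first one, from B3LYP-D3(BJ)/def2-SVP to B3LYP-D3(BJ)/6-31G(d)//B3LYP-D3(BJ)/def2-SVP the barrier, counted from the reactant at its lowest located minimum, moves by 0.3 kcal/mol: the two values count as about the same; both barriers are in electronic energy in the gas phase. For the second, from B3LYP-D3(BJ)/def2-SVP to B3LYP-D3(BJ)/def2-TZVP//B3LYP-D3(BJ)/def2-SVP the barrier, counted from the reactant at its lowest located minimum, rises by 1.6 kcal/mol; both barriers are in electronic energy in the gas phase. For the third, from B3LYP-D3(BJ)/def2-SVP to PBE0-D3(BJ)/def2-TZVP//B3LYP-D3(BJ)/def2-SVP the barrier, counted from the reactant at its lowest located minimum, falls by 1.2 kcal/mol; both barriers are in electronic energy in the gas phase. For the fourth, from B3LYP-D3(BJ)/def2-SVP to ωB97M-V/def2-TZVP//B3LYP-D3(BJ)/def2-SVP the barrier, counted from the reactant at its lowest located minimum, rises by 3.5 kcal/mol; both barriers are in electronic energy in the gas phase. For the fifth, from B3LYP-D3(BJ)/def2-SVP to ωB97X-D/6-311+G(d,p)//B3LYP-D3(BJ)/def2-SVP the barrier, counted from the reactant at its lowest located minimum, rises by 3.1 kcal/mol; both barriers are in electronic energy in the gas phase.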